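I start with the drawing: `O=C1O[C@@H]2[C@@H](O)CO[C@]2(O)[C@]1(C/C=C/c1ccc(O)c(O)c1)[OH:6].CN(C)c1cc[n+:3]([C:4](C)=O)cc1.CC(=O)[O-:5]>>C[C:4](=O)[O:6][C@]1(C/C=C/c2ccc(O)c(O)c2)C(=O)O[C@@H]2[C@@H](O)CO[C@@]21O.CC(=O)[OH:5].CN(C)c1cc[n:3]cc1`. I read the substrate. It has two fused five-membered rings, and one of them is a lactone. A chain runs from a ring carbon to a dihydroxyphenyl ring, through a carbon-carbon double bond. That ring carbon also bears the hydroxyl group O6-H6, and it stands next to the lactone carbonyl. I read the cation. Its acetyl group sits on the ring nitrogen N3, and C4 is the acetyl carbon. I read the anion. O5 is an oxygen of the acetate. Now I compare the two sides. O6-C4 forms. H6-O5 forms. C4-N3 breaks. O6-H6 breaks. On the right I see the acetyl ester of the substrate, acetic acid and the neutral dimethylaminopyridine. I commit to that reading.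

In kind, the step is an acyl transfer from an acyl pyridinium ion to an alcohol, with a carboxylate taking the proton.

I have three questions. How large is the barrier? How long is H6-O5 at the saddle? How long is O6-H6 there?

A forecast comes next. The forecaster was shown the drawings, the changing bonds, the method and what was asked, and no number. The forecaster reasoned that the acyl pyridinium was a very strong electrophile. With the base in place, the intrinsic barrier should stay in check. The forecaster argued that O6 belonged to a fully substituted carbon. That should hinder the approach to C4 and raise the barrier above that of a simple secondary alcohol. The forecaster reasoned that the neighbouring oxygens would reduce the nucleophilicity of O6. They should also make its proton more acidic. The forecaster thought that acetic acid was more acidic than an alcohol in the gas phase. Developing alkoxide character should drive the attack at the carbonyl. The forecaster expected H6 to lie past the midpoint and closer to O5, with O6-H6 clearly stretched.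

I leave the forecast there and turn to the calculation.

The origin of geometries and energies is OrbMol v2 (a neural network potential). The potential imitates ωB97M-V/def2-TZVPD. A small network taught on similar steps at the potential's target DFT level corrected each electronic energy.

Gas-phase electronic energy is meant, counted from the starting minimum; in that minimum the molecules form one complex.

My first question is the height. The computation finds an activation barrier of 15.8 kcal/mol. The blind guess of 14.0 kcal/mol for the barrier ended up 1.8 kcal/mol too low. For the energy balance of the step I note an energy change of -2.4 kcal/mol between the two end minima, with the products together as one complex. Just one starting conformer and arrangement of the partners was followed.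

Now the geometry. GFN2-xTB gave the Wiberg bond orders. I look at the acetyl carbon. On the side of the incoming oxygen I note O6-C4 at 1.77 Å at the saddle and a bond order of 0.49 for O6-C4. I set beside them an O6-C4 distance of 1.38 Å at the end of the path. On the side of the pyridine nitrogen I note C4-N3 at 1.46 Å at the path's start. Against that stands a C4-N3 distance of 1.59 Å in the transition state, with a bond order of 0.73 for C4-N3.

Now the proton. On the acetate side I note a bond order of 0.69 for H6-O5 and an H6-O5 distance of 1.03 Å at the saddle. The guess of 1.12 Å for H6-O5 turned out 0.09 Å too long. I add an H6-O5 distance of 0.98 Å at the path's end.

The other bond to H6 remains. I note an O6-H6 distance of 1.00 Å in the path's first minimum. Opposite it stand a bond order of 0.14 for O6-H6 at the transition state and an O6-H6 distance of 1.50 Å at the saddle. The forecast of 1.32 Å for O6-H6 proved 0.18 Å too short. Zero-point energy is not part of the electronic energies, and a hydrogen moves in this step. Not drawn is a hydrogen bond at all three points, from a hydroxyl hydrogen that stays on its atom to an oxygen (two bonds from O5). The path ends with the pyridine off the carbon, and a shallow adduct in between cannot be ruled out at the reference level.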